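`Clc1ccc([CH:3]=[N+:5]=[N-:2])cc1.C[C:1]#[C:6]C(F)F`

One group is changed and nothing else: the substituent on C3 is a 4-chlorophenyl group in one member and a methoxycarbonyl group in the other. The 4-chlorophenyl member is drawn as `Clc1ccc([CH:3]=[N+:5]=[N-:2])cc1.C[C:1]#[C:6]C(F)F>>C[C:1]1=[C:6](C(F)F)[C@@H:3](c2ccc(Cl)cc2)[N:5]=[N:2]1`. The methoxycarbonyl member is drawn as `COC(=O)[CH:3]=[N+:5]=[N-:2].C[C:1]#[C:6]C(F)F>>COC(=O)[C@H:3]1[N:5]=[N:2][C:1](C)=[C:6]1C(F)F`.

Where does that group sit relative to the reacting atoms? C3 is one end of the chain C3, N5, N2, and N2 is the other. C1 and C6 are the two carbons of the triple bond in the partner. C3-C6 forms and N2-C1 forms in the same step, and a ring of five atoms closes. C3-N5 drops to a single bond, and C1-C6 drops to a double bond. The changed group stands directly on an atom that gains a bond.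

Three things are open. What does the change do to the barrier? What differs at the transition state? Where does the step end?

The barrier comes next. The setting, unless another is named: electronic energy, ωB97M-V/def2-TZVP//B3LYP-D3(BJ)/def2-SVP, the gas phase, with a barrier measured from the complex of the two partners. In the calculation, from the methoxycarbonyl member to the 4-chlorophenyl member the barrier in electronic energy above the complex of the two partners at ωB97M-V/def2-TZVP//B3LYP-D3(BJ)/def2-SVP in the gas phase goes down by 4.6 kcal/mol, from 23.9 kcal/mol to 19.3 kcal/mol.

What do the two transition states look like? The charges are IAO charges and the bond orders are of Wiberg's kind, in the IAO basis, at B3LYP-D3(BJ)/def2-SVP. In both members the reacting atoms form a ring of five atoms, and in the methoxycarbonyl member the carbonyl group on C3 is s-trans. As for the position on the path, the transition state is early in both members.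

The group stands on C3. The bond to ask about next is C3-C6, and then N2-C1, along with the two carbons of the partner. The two members are about the same in the C3-C6 distance, the N2-C1 distance, the charge on C6 and the charge on C1, all at the transition state.

What, then, differs at the two ends of the chain? At C3, the atom that carries the changed group, the charge on C3 at the transition state of the 4-chlorophenyl member, -0.12 e, is more positive than that at the transition state of the methoxycarbonyl member, -0.17 e. At N2, the charge on N2 at the transition state of the methoxycarbonyl member, -0.06 e, is more positive than that at the transition state of the 4-chlorophenyl member, -0.09 e.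

Where does the step end? The 4-chlorophenyl member ends at `CC1=C(C(F)F)[C@@H](c2ccc(Cl)cc2)N=N1`, the methoxycarbonyl member at `COC(=O)[C@H]1N=NC(C)=C1C(F)F`. The reaction energy in electronic energy between the minima at the two ends of the path at ωB97M-V/def2-TZVP//B3LYP-D3(BJ)/def2-SVP in the gas phase for the methoxycarbonyl member, -44.6 kcal/mol, is higher than that for the 4-chlorophenyl member, -49.0 kcal/mol.

One more pair of barriers remains. The methoxycarbonyl member has a barrier of 22.4 kcal/mol in electronic energy above the complex of the two partners at B3LYP-D3(BJ)/def2-SVP in the gas phase for the methoxycarbonyl member. The 4-chlorophenyl member has a barrier of 17.5 kcal/mol in electronic energy above the complex of the two partners at B3LYP-D3(BJ)/def2-SVP in the gas phase for the 4-chlorophenyl member.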